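`C[C:1]1(C)[S:2][CH:9]=[CH:8][CH:6]=[C:4]1c1ccncc1`

Start with the saturated ring carbon, C1. It bears two methyl groups and is bonded to the sulfur atom S2 on one side and to C4 on the other. C4 carries a pyridyl ring, joined through the ring carbon opposite the pyridine nitrogen, and it is double-bonded to C6. This places the pyridyl ring one atom away from C1. From C6 the ring runs on through C8 to C9, and C8 and C9 share the other double bond. C9 closes the ring by its bond to S2. C6, C8 and C9 each carry one hydrogen, while C1 and C4 carry none. The ring as drawn has six members, five carbons and one sulfur.

The reaction as drawn is `C[C:1]1(C)[S:2][CH:9]=[CH:8][CH:6]=[C:4]1c1ccncc1>>C[C:1](C)=[C:4](c1ccncc1)/[CH:6]=[CH:8]\[CH:9]=[S:2]`. The step drawn here, read from left to right, is a six-electron ring opening of a 2H-thiopyran, in which the bond from sulfur to the saturated ring carbon breaks, to an open-chain thiocarbonyl compound with a cis middle double bond.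

Set the two sides against each other. S2-C1 breaks. C1-C4, C6-C8 and S2-C9 each rise to a double bond, while C4-C6 and C8-C9 each drop to a single bond. The ring is gone on the right-hand side: an open chain remains, with S2 as its terminal atom on C9. The two methyl groups stay on C1, and the pyridyl ring stays on C4.

The drawing tells nothing of the height of the path or of the place of its transition state, and for those the calculation has to speak. S2-C1 is the bond to follow. Throughout, the bond orders are of Wiberg's kind, in the IAO basis. Energies are given in electronic energy at B3LYP-D3(BJ)/def2-SVP in the gas phase, unless something else is named, and a barrier is counted from the minimum at the reactant end of the path.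

What do S2-C1 and the energy look like near the middle of the stretch? Once 49% of the stretch of the path in which the bonds change lies behind, the electronic energy at B3LYP-D3(BJ)/def2-SVP in the gas phase has come to 21.9 kcal/mol above the minimum at the reactant end of the path; S2-C1 measures 2.49 Å (bond order 0.45).

Where does the transition state lie? 64% of the stretch of the path in which the bonds change lies before the transition state. How high is it? The climb comes out as a barrier in electronic energy above the minimum at the reactant end of the path at B3LYP-D3(BJ)/def2-SVP in the gas phase that comes to 22.8 kcal/mol. Beside it stands a barrier in electronic energy above the minimum at the reactant end of the path at ωB97M-V/def2-TZVP//B3LYP-D3(BJ)/def2-SVP in the gas phase that comes to 30.8 kcal/mol.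

How far has the breaking bond, S2-C1, changed at that saddle point? At the transition state the breaking bond stands at 73% of its change in bond order; under 40% counts as early and over 60% as late, so it is late; the per cent of the stretch measures something else, the place on the way. Along the path the bonds change in one stage.

What has become of S2-C1 on the other side of the transition state? Once 75% of the stretch of the path in which the bonds change lies behind, the electronic energy at B3LYP-D3(BJ)/def2-SVP in the gas phase has come to 22.5 kcal/mol above the minimum at the reactant end of the path; S2-C1 measures 2.77 Å (bond order 0.18). The point at 75% of that stretch is not the path's end: its energy stands 3.6 kcal/mol above the minimum at the product end of the path. The step carries a reaction energy of 18.9 kcal/mol in electronic energy between the minima at the two ends of the path at B3LYP-D3(BJ)/def2-SVP in the gas phase.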